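Whoever forecasts this step from the drawing alone sees the atoms, their connections and the bonds that change, and sees no energy, no distance and no charge from any calculation. Such a reader can count ring atoms and trace which bonds must go, but cannot read off how high the step climbs or where along the path the top lies. The reaction as drawn is `C[C@:8]1(CC#N)[CH:7]=[CH:6][S:9]1>>C/[C:8](CC#N)=[CH:7]\[CH:6]=[S:9]`. The step drawn here, read from left to right, is a four-electron ring opening of a 2H-thiete. The four-membered ring on the left holds S9, C8, C7 and C6. C8 is the saturated ring atom; it carries a methyl group and a cyanomethyl group and is bonded to S9 and C7. The cyano group stands one methylene away from C8, outside the ring. C6 bears a hydrogen and is bonded to S9, and the ring's double bond joins C6 and C7. On the right the ring is gone. S9-C8 breaks, C7-C8 rises to a double bond, S9-C6 rises to a double bond, and C6-C7 drops to a single bond. The open chain ends in a carbon-sulfur double bond at C6, conjugated with the new double bond between C7 and C8.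

The forecaster reasoned that a long, weak carbon-sulfur bond and a soft, polarizable sulfur atom should make this opening easier than that of the all-carbon four-membered ring. Release of the small ring's tension should lower the cost further. The forecaster expected a barrier somewhat below that of the all-carbon case. The forecaster reasoned that the product would gain full conjugation and a carbon-sulfur double bond, so the step should be somewhat exothermic. The forecaster concluded that the transition state should be central. For S9-C8 the forecaster guessed a definite stretch beyond a normal single-bond length at the saddle point.

The calculation takes these questions up through geometry, then bonding, then energy. It locates a saddle point with a single imaginary frequency of 427i cm-1. The breaking bond comes next. The optimised structures have S9-C8 at 1.91 Å at the reactant end of the path and S9-C8 at 2.57 Å at the transition state. The forecast of 2.20 Å for S9-C8 is 0.37 Å shorter than the calculated value.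

For the bonding, bond orders are Wiberg bond orders in the IAO basis and charges are IAO charges, at B3LYP-D3(BJ)/def2-SVP. Around sulfur the calculation has S9-C8 with a bond order of 0.50 at the transition state and S9-C6 with a bond order of 1.38. Along the carbon chain stand C7-C8 with a bond order of 1.26 and C6-C7 with a bond order of 1.58. S9-C8 stands at 55% of its change in bond order. Along the path the bonds change in one stage. On sulfur the charges are S9 with a charge of 0.09 e at the reactant end of the path and S9 with a charge of -0.11 e at the transition state. The carbon end of the breaking bond has C8 with a charge of 0.03 e at the reactant end of the path and C8 with a charge of 0.16 e at the transition state. Now the position of the saddle point along the path. The blind forecast that the transition state would be central holds: the saddle point is central.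

For the energies, barriers are counted from the reactant at its lowest located minimum; unless something else is named they are given in electronic energy, in the gas phase, at PBE0-D3(BJ)/def2-SVP//B3LYP-D3(BJ)/def2-SVP. Overall the step has a -3.2 kcal/mol reaction energy in electronic energy between the separate, relaxed molecules of the two sides at PBE0-D3(BJ)/def2-SVP//B3LYP-D3(BJ)/def2-SVP in the gas phase. Two continuum treatments of one medium come next. Going from the gas phase to a conductor-like polarizable continuum model of acetonitrile at B3LYP-D3(BJ)/def2-SVP, in electronic energy, lowers the barrier, counted from the reactant at its lowest located minimum, by 2.0 kcal/mol. Going from the gas phase to the SMD (solvation model based on density) continuum model of acetonitrile at B3LYP-D3(BJ)/def2-SVP, in electronic energy, lowers the barrier, counted from the reactant at its lowest located minimum, by 2.6 kcal/mol. The same pair of treatments applies to a second medium. Going from the gas phase to a conductor-like polarizable continuum model of toluene at B3LYP-D3(BJ)/def2-SVP, in electronic energy, moves the barrier, counted from the reactant at its lowest located minimum, by 1.0 kcal/mol, which counts as about the same. Going from the gas phase to the SMD (solvation model based on density) continuum model of toluene at B3LYP-D3(BJ)/def2-SVP, in electronic energy, lowers the barrier, counted from the reactant at its lowest located minimum, by 1.4 kcal/mol. The choice of functional comes last. On the geometries optimised at B3LYP-D3(BJ)/def2-SVP, the saddle point's and those of the minima on both sides, the barrier in electronic energy above the reactant at its lowest located minimum in the gas phase comes to 26.2 kcal/mol at B3LYP-D3(BJ)/def2-SVP, 25.3 kcal/mol at B3LYP/6-31G(d), 32.4 kcal/mol at M06-2X/6-31G(d), 32.3 kcal/mol at ωB97X-D/def2-SVP and 30.5 kcal/mol at PBE0-D3(BJ)/def2-SVP. The blind forecast of 27.0 kcal/mol for the barrier in electronic energy above the reactant at its lowest located minimum at PBE0-D3(BJ)/def2-SVP//B3LYP-D3(BJ)/def2-SVP in the gas phase lies 3.5 kcal/mol under the calculated value.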